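In `COc1cccc(-[n:8]2[n:7][c:9](C)[o:2][c:1]2=O)c1>>COc1cccc([N-:8][N+:7]#[C:9]C)c1.O=[C:1]=[O:2]`, the reactant carries a phenyl group with a methoxy substituent on N8, a methyl group on C9 and an unlabelled carbonyl oxygen on C1. The step drawn here, read from left to right, is a loss of carbon dioxide from a 1,3,4-oxadiazol-2(3H)-one to a nitrile imine. The reactant is a single neutral molecule built around a five-membered ring, whose atoms run N8, N7, C9, O2, C1 and back to N8. The ring thus holds two adjacent nitrogens and one oxygen, and O2 stands between C9 and C1. On the phenyl group, the methoxy substituent stands meta to the carbon bonded to N8. N7 bears no substituent outside the ring. The product side consists of two separate molecules. Two bonds break, C9-O2 and N8-C1, and these are the two ring bonds that tie the C1-O2 unit to the remaining ring atoms. No new bond joins atoms that were unconnected in the reactant. One product is carbon dioxide, made up of C1, O2 and the carbonyl oxygen. In it, C1-O2 rises to a double bond, and C1 has two oxygen neighbours and nothing else. The other product is the open-chain nitrile imine, in which the atoms run from the phenyl group through N8 and N7 to C9 and its methyl group. C9-N7 is drawn there as a triple bond. N7 bears a formal positive charge and N8 a formal negative charge, and the two charges balance to a neutral molecule. The energies are electronic, in the gas phase; one set of geometries, optimised at B3LYP-D3(BJ)/def2-SVP, serves both levels; reaction energies are differences between the separate, relaxed molecules of the two sides. The reaction energy of this step is 45.4 kcal/mol at B3LYP-D3(BJ)/def2-SVP, 49.8 kcal/mol at ωB97M-V/def2-TZVP, a shift of +4.4 kcal/mol. In this class, with 111 steps counted, the same change of level shifts the reaction energy by +4.0 kcal/mol in the median, by +3.3 kcal/mol to +4.9 kcal/mol in eight of ten; this step is among those counted and lies inside that span. With a further step of this class in hand, the class's rule gives its reaction energy at ωB97M-V/def2-TZVP as the one at B3LYP-D3(BJ)/def2-SVP plus 4.0 kcal/mol, allowing 0.9 kcal/mol, that span's farthest reach from its median; the margin tells how well the one level can stand in for the other in this class, not how accurate either is. Worked on this step, 45.4 kcal/mol plus 4.0 kcal/mol makes 49.4 kcal/mol, where ωB97M-V/def2-TZVP gives 49.8 kcal/mol, 0.4 kcal/mol away, inside the margin.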